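`C[C:3](=O)[O:6]/[CH:8]=[C:7](/c1ccccn1)[C:5](C)=[O:1]>>C[C:3](=O)[O:1]/[C:5](C)=[C:7](/c1ccccn1)[CH:8]=[O:6]`

`C[C:3](=O)[O:6]/[CH:8]=[C:7](/CC#N)[C:5](C)=[O:1]>>C[C:3](=O)[O:1]/[C:5](C)=[C:7](/CC#N)[CH:8]=[O:6]`

One class holds both reactions shown: taken from left to right as drawn, either one is a 1,5-shift of an acyl group between the two oxygens of an enol ester of a 1,3-dicarbonyl compound.

One change separates the two structures: the group on C7 is a 2-pyridyl group in the 2-pyridyl member and a cyanomethyl group in the cyanomethyl member. The 2-pyridyl group is a six-membered ring with one nitrogen, attached through the ring carbon next to that nitrogen. The cyanomethyl group is a methylene end that carries a cyano group.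

Left-hand side in each member: an enol ester. The acetyl carbon C3 is on O6, O6 is on C8, C8 is double-bonded to C7, and C7 also carries the ketone carbon C5, which is double-bonded to O1 and bears a methyl group. Right-hand side in each member: C3 is on O1, O1 is on C5, C5 is double-bonded to C7, and C8 with O6 makes an aldehyde.

Bond changes, told once for both members: O1-C3 forms and O6-C3 breaks. C5-C7 rises to a double bond, and C8-O6 rises to a double bond. O1-C5 drops to a single bond, and C7-C8 drops to a single bond.

On both sides the changed group stands directly on C7, an atom whose bonds to C5 and C8 change. O1 and O6 are each two bonds from C7, and C3 is three bonds from it.

Neither kind of energy has structures of its own: structures and harmonic frequencies are those of B3LYP-D3(BJ)/def2-SVP; two reaction energies within 1.0 kcal/mol of each other are too close to call; otherwise the more negative one is named as the lower; a reaction energy is, for both members, the difference between the reactant and the product, each at its lowest located minimum, left-hand side subtracted from right-hand side; what is compared throughout is the reaction energy at B3LYP-D3(BJ)/def2-SVP in the gas phase; each free energy is that of ideal gases at 1 atm and 298.15 K.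

In electronic energy the reaction energy of the 2-pyridyl member is 3.7 kcal/mol and that of the cyanomethyl member 3.8 kcal/mol: too close to call, the difference being 0.1 kcal/mol.

The 2-pyridyl member has a reaction energy of 4.8 kcal/mol in free energy, the cyanomethyl member one of 3.1 kcal/mol; the difference comes to 1.7 kcal/mol, and the lower value belongs to the cyanomethyl member.

Subtracting the 2-pyridyl member's reaction energy from the cyanomethyl member's gives the energy of a formal exchange: the cyanomethyl member's reaction forwards, the 2-pyridyl member's backwards.

The 2-pyridyl member's reaction energy shifts by +1.1 kcal/mol between electronic energy and free energy; the cyanomethyl member's shifts by -0.7 kcal/mol; with its sign, the difference is +0.1 kcal/mol before and -1.7 kcal/mol after the change, 1.8 kcal/mol apart.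

Within the class (294 counted pairs from 224 reactions), a reaction energy shifts by 0.4 kcal/mol in the median, a difference by 0.4 kcal/mol (sizes only); eight in ten differences change by 0.8 kcal/mol at most; for the 76 pairs that can be ranked in electronic energy, the ranking in free energy is the same in 54, reversed in none and too close to call in 22; this pair was itself counted.

Given a further pair from this class, take the difference in free energy to be its value in electronic energy: within 0.8 kcal/mol of that value eight times out of ten; the ranking is kept in 54 of 76 ranked pairs; here the difference is no steadier than a single reaction energy, whose median shift is 0.4 kcal/mol against 0.4 kcal/mol; the counts compare one setting with the other and give no verdict on the harmonic treatment.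

Held against that rule, this pair's difference changes by 1.8 kcal/mol, outside the rule's 0.8 kcal/mol; no ranking can be given in electronic energy; in free energy the cyanomethyl member is the lower.

How often such an estimate holds was counted on some computed cases of the class; for further cases it may hold less often.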